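`[H]/N=[C:1](/[CH:5]=[CH:3]/N)[CH:8](C)O`

The ring of reacting atoms at the saddle point has four members: C1, C5, C3 and C8. The step as drawn: `[H]/N=[C:1](/[CH:5]=[CH:3]/N)[CH:8](C)O>>C[CH:8](O)[CH:3](N)[CH:5]=[C:1]=N`. The steps of one class all share one pattern of changing bonds between the same elements; in this step a carbon-carbon bond forms, a carbon-carbon bond breaks, a carbon-carbon single bond becomes a double bond and a carbon-carbon double bond becomes a single bond; the members are steps that start from one molecule, taken from two public data sets and computed anew. Of a structure only the changing bonds, and which of them have an atom in common, decide on membership; 10 non-hydrogen atoms is the largest member's size.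

The reactant is an open chain of five carbons, with one nitrogen on C1 and another on C3. C1 is an imine carbon: it has a double bond to a nitrogen bearing one hydrogen, and single bonds to C5 and C8. C5 bears one hydrogen and is double-bonded to C3. C3 bears one hydrogen and an amino group. C8 is an alcohol carbon, with a hydroxyl group, a methyl group and one hydrogen on it. All four reacting atoms are carbons. In the same step, C8-C1 breaks, C8-C3 forms, C1-C5 rises to a double bond, and C5-C3 drops to a single bond. Reactant and product are isomers, both open chains of eight non-hydrogen atoms. New in the product is a second double bond at C1, to C5, alongside the existing one to its nitrogen, with C1 bearing nothing further. Also new is the saturated carbon C3, which now bears the amino group, one hydrogen, C5 and C8.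

In this class one molecule passes through the saddle point; its barriers here are measured from the minimum at the reactant end of the path, at B3LYP-D3(BJ)/def2-SVP, on that level's own geometries and harmonic frequencies, the gas ideal at 1 atm, 298.15 K. Three terms lead from the electronic barrier to the free energy of activation: zero-point energy, thermal enthalpy, and minus the temperature times the entropy, each as a change. This step's barrier: 77.4 kcal/mol in electronic energy, 74.8 kcal/mol in free energy; the correction is -2.6 kcal/mol. 812 steps of the class are counted: their median correction is -2.1 kcal/mol, and four of five run from -3.8 kcal/mol to -0.1 kcal/mol; this step's correction lies inside that range. For a further step of the class: its electronic barrier less 2.1 kcal/mol, margin 2.0 kcal/mol: enough in at least four of five counted steps. What the median correction gives here, 75.3 kcal/mol, misses the computed 74.8 kcal/mol by 0.5 kcal/mol: inside the margin.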